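A: The forecaster's first thought went to the bridge: a lactone held across a six-membered ring.

B: Write the step out before we go on.

A: As drawn, the step is `O=[C:7]1[O:5][C@@H:10]2[CH:2]=[CH:4][C@@:1]1(Cl)[C:8](Br)=[CH:9]2>>O=[C:7]=[O:5].Cl[c:1]1[cH:4][cH:2][cH:10][cH:9][c:8]1Br`.

A: As drawn, from left to right, this step is a retro-Diels-Alder loss of carbon dioxide from the bicyclic adduct of a 2-pyrone and an alkyne.

B: Read the drawing for me. What is joined to what?

A: C1 carries chlorine and is joined to C4, C7 and C8. C8 carries bromine. C10 is joined to C2, C9 and O5. The ring's two double bonds lie between C2 and C4 and between C8 and C9. Two bonds break, C1-C7 and C10-O5. C7 leaves with both its oxygens as carbon dioxide, and a benzene ring with chlorine and bromine on neighbouring carbons stays behind.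

B: What shape of transition state came out of that reading?

A: The forecaster reasoned that the driving force should be large. It expected a central transition state, neither product-like nor reactant-like.

B: And the two breaking bonds, one against the other?

A: The forecaster judged the carbon-oxygen bond the weaker and the more polar of the two. It expected that bond to be stretched further at the transition state than the carbon-carbon bond.

B: What about the height of the barrier?

A: The forecaster reasoned from lactones that lose carbon dioxide and leave a benzene ring. It thought the halogens should shave a little off the height of those barriers.

B: Now the calculation. How many stages does the path take?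

A: The path runs in one stage.

B: Start with the carbon-carbon bond at the chlorinated bridgehead.

A: The path starts with C1-C7 at 1.58 Å at the reactant end of the path and reaches C1-C7 at 1.82 Å at the transition state. The forecast of 2.15 Å for C1-C7 was 0.33 Å too long.

B: And on the oxygen side?

A: The optimised structures give C10-O5 at 1.46 Å at the reactant end of the path and then C10-O5 at 1.87 Å at the transition state. The forecast of 2.25 Å for C10-O5 was 0.38 Å too long.

B: Lengths are one measure. What do the electrons say?

A: By bond order is meant the Wiberg bond order in the IAO basis, by charge the IAO charge, at B3LYP-D3(BJ)/def2-SVP. The saddle point has C1-C7 with a bond order of 0.58 at the transition state and C10-O5 with a bond order of 0.48.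

B: What of the departing fragment and the ring?

A: Within the fragment the same structure has O5-C7 with a bond order of 1.40. Around the ring it has C4-C2 with a bond order of 1.73 and C8-C9 with a bond order of 1.66.

B: How far has each breaking bond come?

A: C1-C7 has covered 33% of the way to its product bond order, and C10-O5 has covered 46% of the way to its product bond order. On average the two breaking bonds stand at 40% of their change in bond order. The blind forecast that the transition state would be central does not hold: the transition state is early.

B: That leaves the energies. On what footing are they given?

A: Unless something else is named, an energy here is an electronic energy at ωB97M-V/def2-TZVP on geometries from B3LYP-D3(BJ)/def2-SVP in the gas phase, and a barrier is counted from the minimum at the reactant end of the path. Between the two ends the calculation has a -52.2 kcal/mol reaction energy in electronic energy between the minima at the two ends of the path at ωB97M-V/def2-TZVP//B3LYP-D3(BJ)/def2-SVP in the gas phase.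

B: And the climb to the saddle point?

A: The climb comes out as a barrier in electronic energy above the minimum at the reactant end of the path at ωB97M-V/def2-TZVP//B3LYP-D3(BJ)/def2-SVP in the gas phase that comes to 18.2 kcal/mol. The blind forecast of 29.0 kcal/mol for the barrier in electronic energy above the minimum at the reactant end of the path at ωB97M-V/def2-TZVP//B3LYP-D3(BJ)/def2-SVP in the gas phase was 10.8 kcal/mol too high.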